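A six-membered carbon ring spanned by a lactone bridge is the common frame of both molecules. In the methoxy member, `CO[C:8]1=[CH:1][C@@H:3]2[C:9](=O)[O:4][C@H:5]1[C:11](OC)=[C:10]2C`, a methoxy group sits on C8, a second methoxy group on C11 and a methyl group on C10. The bridge joins C3 to C5 through the carbonyl carbon C9 and the ring oxygen O4. C3 is bonded to C1 and C10, and C5 is bonded to C8 and C11; a double bond joins C1 and C8, and another joins C10 and C11. The reaction as drawn, `CO[C:8]1=[CH:1][C@@H:3]2[C:9](=O)[O:4][C@H:5]1[C:11](OC)=[C:10]2C>>CO[c:8]1[cH:1][cH:3][c:10](C)[c:11](OC)[cH:5]1.O=[C:9]=[O:4]`, breaks C3-C9 and C5-O4: the bridge leaves as carbon dioxide, and the carbon ring remains as a benzene ring. The trifluoromethyl member, `CO[C:11]1=[C:10](C)[C@@H:3]2[CH:1]=[C:8](C(F)(F)F)[C@H:5]1[O:4][C:9]2=O`, has a trifluoromethyl group on C8 in place of the methoxy group, while the methoxy group on C11 and the methyl group on C10 stay where they are. The group that varies stands next to C5, an atom that loses a bond, and C1 lies between it and C3, the other atom of that kind.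

The forecaster reasoned that positive charge would build up at C5 as the carbon-oxygen bond stretched. It mistakenly expected a methoxy group on C8 to feed electron density toward that atom; a methoxy group there donates by resonance to C1, not to C5. A trifluoromethyl group in the same place should make the build-up costly. The forecaster concluded that the methoxy member would have the lower barrier and guessed a definite gap between the two.

Unless something else is named, an energy here is an electronic energy at ωB97M-V/def2-TZVP on geometries from B3LYP-D3(BJ)/def2-SVP in the gas phase, and a barrier is counted from the reactant at its lowest located minimum. On the direction of the effect, the blind forecast that the methoxy member would have the lower barrier does not hold: the barrier in electronic energy above the reactant at its lowest located minimum at ωB97M-V/def2-TZVP//B3LYP-D3(BJ)/def2-SVP in the gas phase for the methoxy member, 21.1 kcal/mol, is higher than that for the trifluoromethyl member, 19.8 kcal/mol. The blind forecast of 2.5 kcal/mol for the gap by which the methoxy member would lie below the other, both barriers taken in electronic energy above the reactant at its lowest located minimum at ωB97M-V/def2-TZVP//B3LYP-D3(BJ)/def2-SVP in the gas phase, came out 3.8 kcal/mol too large. In the calculation, the barrier in electronic energy above the reactant at its lowest located minimum at ωB97M-V/def2-TZVP//B3LYP-D3(BJ)/def2-SVP in the gas phase of the methoxy member lies 1.3 kcal/mol above that of the trifluoromethyl member.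

Each transition state can now be read bond by bond. Bond orders are Wiberg bond orders in the IAO basis and charges are IAO charges, at B3LYP-D3(BJ)/def2-SVP. The bond to ask about is C5-O4, at the atom next to the group that varies. C5-O4 is further along than C3-C9 at the transition state of the methoxy member, and C5-O4 is further along than C3-C9 at the transition state of the trifluoromethyl member. Across the reacting atoms, the two members are about the same in the mean share of their change in bond order that the two breaking bonds have made, the charge on C3, the charge on C5, the charge on O4 and the charge on C9, all at the transition state. On how evenly the two bonds change, the synchronicity at the transition state of the trifluoromethyl member, 0.71, is larger than that at the transition state of the methoxy member, 0.64. For the place on the path, the transition state is early in both members. At the end of the step, with carbon dioxide and the benzene ring apart, the reaction energy in electronic energy between the separate, relaxed molecules of the two sides at ωB97M-V/def2-TZVP//B3LYP-D3(BJ)/def2-SVP in the gas phase for the trifluoromethyl member, -47.2 kcal/mol, is lower than that for the methoxy member, -44.8 kcal/mol. For these two transition states, the barrier in electronic energy above the reactant at its lowest located minimum at B3LYP-D3(BJ)/def2-SVP in the gas phase for the trifluoromethyl member, 15.7 kcal/mol, and that for the methoxy member, 16.2 kcal/mol, are about the same.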